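In `CC[C:8]1=[CH:3][C@H:5](C)[O:9][C:6](=O)[CH2:1]1>>CC[C:8](/[CH:3]=[CH:5]/C)=[CH2:1].O=[C:6]=[O:9]`, the two bonds that have to break are C1-C6 and C5-O9, and no bond has to be made between atoms that are unbonded in the reactant. The step drawn here, read from left to right, is a retro-hetero-Diels-Alder loss of carbon dioxide from a 3,6-dihydro-2-pyranone to a diene. The reactant `CC[C:8]1=[CH:3][C@H:5](C)[O:9][C:6](=O)[CH2:1]1` is a six-membered ring of C1, C8, C3, C5, O9 and C6. C6 is the carbonyl carbon: it bears a doubly bonded oxygen outside the ring and is singly bonded to O9 and to the methylene carbon C1. C8 carries an ethyl group and is doubly bonded to C3, which carries one hydrogen. C5 is the stereocentre of the reactant, with a methyl group and one hydrogen. C6 leaves with O9 and the carbonyl oxygen as carbon dioxide `O=[C:6]=[O:9]`, and O9-C6 rises to a double bond. The chain of C1, C8, C3 and C5 becomes the diene `[CH2:1]=[C:8](/[CH:3]=[CH:5]/C)CC`: C1-C8 rises to a double bond, C3-C5 rises to a double bond, and C8-C3 drops to a single bond. The C3-C5 double bond is drawn trans, and C5 is trigonal, with its stereocentre gone. A solvent model enters by single points alone, on the geometries optimised in the gas phase; every barrier is taken from the reactant at its lowest located minimum; every barrier here is an electronic energy at B3LYP-D3(BJ)/def2-SVP. In the gas phase this step's barrier is 33.2 kcal/mol; in a conductor-like polarizable continuum model of toluene it is 31.5 kcal/mol; the shift with the change of medium is -1.7 kcal/mol. Across the 493 steps counted in this class, a median shift of -1.2 kcal/mol is found, and a span of -2.2 kcal/mol to -0.4 kcal/mol for eight of ten; this step is one of the counted; it lies within that span. Where a further step of this class comes in, take 1.2 kcal/mol off the value in the gas phase, and the result estimates that step's barrier in the conductor-like model of toluene; the margin on that is 1.0 kcal/mol (so far does the span reach from its median); what the margin covers is the shift's spread among the counted steps, not a model's error; at 1.0 kcal/mol the margin is over half of the median's 1.2 kcal/mol: the rule says which way the barrier shifts rather than how far. On the present step 33.2 kcal/mol less 1.2 kcal/mol comes out at 32.0 kcal/mol, while the conductor-like model of toluene gives 31.5 kcal/mol; the two lie 0.5 kcal/mol apart, inside the margin; had nothing been taken off, 1.7 kcal/mol would lie between the two.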